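The reactant `O=[S:7]1(=O)[CH2:9][CH:6]=[C:4](c2ncco2)[C@@H:8]1c1ccccc1` is a five-membered ring. Its sulfur, S7, carries two oxygens and is bonded to C9, a methylene carbon, and to C8, which bears a phenyl group. C8 is also bonded to C4, which bears an oxazole ring. C4 is double-bonded to C6, and C6 in turn is bonded to C9. The whole step is drawn as `O=[S:7]1(=O)[CH2:9][CH:6]=[C:4](c2ncco2)[C@@H:8]1c1ccccc1>>O=[S:7]=O.c1ccc(/[CH:8]=[C:4](/c2ncco2)[CH:6]=[CH2:9])cc1`.

As drawn, from left to right, this step is a cheletropic loss of sulfur dioxide from a 3-sulfolene to a diene.

Read from the drawing, C9-S7 and C8-S7 break, and S7 leaves with its two oxygens as `O=S=O`. C9-C6 rises to a double bond, C4-C8 rises to a double bond, and C6-C4 drops to a single bond. The phenyl group stays on C8 and the oxazole ring stays on C4 in the diene `C=C/C(=C\c1ccccc1)c1ncco1`.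

From the structures, one would expect the height of the barrier to depend mainly on how far the two carbon-sulfur bonds must stretch before the new conjugation pays back. The forecaster reasoned that the phenyl group on C8 would delocalize the character developing at that carbon. It reasoned that the oxazole ring on C4 would extend conjugation in the forming diene. Both effects should place the barrier below that of a plain cyclic sulfone. The forecaster reasoned that two sigma bonds would be traded for one additional pi bond and the strong sulfur-oxygen pi system of free sulfur dioxide. It expected the relaxed diene to gain further conjugation from the phenyl and oxazole rings. Counted in electronic energy alone, the step should still be uphill.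

Unless something else is named, an energy here is an electronic energy at ωB97M-V/def2-TZVP on geometries from B3LYP-D3(BJ)/def2-SVP in the gas phase, and a barrier is counted from the reactant at its lowest located minimum. For the climb to the saddle point, the calculation arrives at a barrier in electronic energy above the reactant at its lowest located minimum at ωB97M-V/def2-TZVP//B3LYP-D3(BJ)/def2-SVP in the gas phase that comes to 34.0 kcal/mol. The blind forecast of 30.0 kcal/mol for the barrier in electronic energy above the reactant at its lowest located minimum at ωB97M-V/def2-TZVP//B3LYP-D3(BJ)/def2-SVP in the gas phase lies 4.0 kcal/mol under the calculated value.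

A second starting point yields a barrier in electronic energy above the minimum at the reactant end of the path at ωB97M-V/def2-TZVP//B3LYP-D3(BJ)/def2-SVP in the gas phase that comes to 34.0 kcal/mol.

Now the level of theory. Keeping the structures of the saddle point and of the minima on both sides as B3LYP-D3(BJ)/def2-SVP gave them, the barrier in electronic energy above the reactant at its lowest located minimum in the gas phase is 19.1 kcal/mol at B3LYP-D3(BJ)/def2-SVP, 29.6 kcal/mol at ωB97X-D/6-311+G(d,p), 28.6 kcal/mol at ωB97X-D/def2-SVP, 34.1 kcal/mol at ωB97X-D/def2-TZVP and 34.0 kcal/mol at ωB97M-V/def2-TZVP. Three of these values can be set beside the value at the level that supplied the geometries. Set against B3LYP-D3(BJ)/def2-SVP, ωB97X-D/def2-SVP//B3LYP-D3(BJ)/def2-SVP raises the barrier, counted from the reactant at its lowest located minimum, by 9.5 kcal/mol, both in electronic energy in the gas phase. Next, set against B3LYP-D3(BJ)/def2-SVP, ωB97X-D/6-311+G(d,p)//B3LYP-D3(BJ)/def2-SVP raises the barrier, counted from the reactant at its lowest located minimum, by 10.5 kcal/mol, both in electronic energy in the gas phase. Finally, set against B3LYP-D3(BJ)/def2-SVP, ωB97X-D/def2-TZVP//B3LYP-D3(BJ)/def2-SVP raises the barrier, counted from the reactant at its lowest located minimum, by 15.0 kcal/mol, both in electronic energy in the gas phase.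

That leaves the destination of the step. The path ends with a reaction energy in electronic energy between the minima at the two ends of the path at ωB97M-V/def2-TZVP//B3LYP-D3(BJ)/def2-SVP in the gas phase that comes to 14.5 kcal/mol. The same two ends carry a reaction energy in electronic energy between the minima at the two ends of the path at B3LYP-D3(BJ)/def2-SVP in the gas phase that comes to 1.5 kcal/mol. The separated products show a reaction energy in electronic energy between the separate, relaxed molecules of the two sides at ωB97M-V/def2-TZVP//B3LYP-D3(BJ)/def2-SVP in the gas phase that comes to 18.6 kcal/mol. The blind forecast of 12.0 kcal/mol for the reaction energy in electronic energy between the separate, relaxed molecules of the two sides at ωB97M-V/def2-TZVP//B3LYP-D3(BJ)/def2-SVP in the gas phase lies 6.6 kcal/mol under the calculated value.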